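`c1ccc([CH:8]=[N+:3]=[N-:2])cc1.FC(F)(F)[C:1]#[CH:7]>>FC(F)(F)[C:1]1=[CH:7][C@@H:8](c2ccccc2)[N:3]=[N:2]1`

`CC(=O)[CH:8]=[N+:3]=[N-:2].FC(F)(F)[C:1]#[CH:7]>>CC(=O)[C@@H:8]1[N:3]=[N:2][C:1](C(F)(F)F)=[CH:7]1`

Read from left to right, both reactions drawn here are of one class: each is a 1,3-dipolar cycloaddition of a diazo compound to an alkyne.

One thing differs between the two drawings: the group on C8, a phenyl ring in the phenyl member and an acetyl group in the acetyl member. The rest is shared. In each member the diazo compound has the chain C8, N3, N2. C8 carries one hydrogen and the varied group and is double-bonded to N3; N3 has the formal plus charge and the terminal N2 the formal minus. The partner in both is the same three-carbon alkyne: C7 carries a hydrogen, C1 carries the trifluoromethyl group, and the triple bond joins the two. Two bonds form, C8-C7 and N2-C1, and no bond is drawn as breaking outright. C8-N3 drops to a single bond, and C7-C1 drops to a double bond. The varied group sits directly on a reacting atom: C8 gains a bond to C7 and keeps the group, which is attached through a ring carbon in the phenyl member and through the carbonyl carbon in the acetyl member. Each product is a five-membered ring of C8, N3, N2, C1 and C7. C8 is its one saturated ring atom, holding the hydrogen and the varied group. N3 and N2 are doubly bonded to each other, C7 keeps its hydrogen, and C1 keeps the trifluoromethyl group.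

The kind of energy and the medium stay the same throughout: electronic energy, in the gas phase; two barriers that lie 1.0 kcal/mol or less apart count as too close to call; either member's barrier starts from the separated molecules; each structure is the one optimised at B3LYP-D3(BJ)/def2-SVP, whatever the level of its energy. At B3LYP-D3(BJ)/def2-SVP the calculation gives 8.4 kcal/mol for the phenyl member and 11.0 kcal/mol for the acetyl member: the two lie 2.6 kcal/mol apart, and the phenyl member has the lower barrier. The phenyl member's barrier stands at 10.4 kcal/mol and the acetyl member's at 13.7 kcal/mol at B3LYP-D3(BJ)/def2-TZVP; the phenyl member's is the lower by 3.3 kcal/mol. With the change of level the phenyl member's barrier moves by +2.0 kcal/mol and the acetyl member's by +2.7 kcal/mol; the gap, the acetyl member's barrier less the phenyl member's, goes from +2.6 kcal/mol to +3.3 kcal/mol: a move of 0.7 kcal/mol. Taking the counted pairs of the class together, 327 pairs of 313 reactions, a gap moves by 0.4 kcal/mol in the median where a barrier moves by 2.4 kcal/mol (sizes alone), and by 1.0 kcal/mol or less in eight pairs of ten; where the gap is called at B3LYP-D3(BJ)/def2-SVP, in 226 pairs, the order holds at B3LYP-D3(BJ)/def2-TZVP in 201, turns in 1 and is too close to call in 24; the count holds this pair too. If a further pair of this class is in question, the gap at B3LYP-D3(BJ)/def2-SVP carries over to B3LYP-D3(BJ)/def2-TZVP as it is, within 1.0 kcal/mol in eight cases of ten; a barrier by itself moves by 2.4 kcal/mol in the median, at least twice as far as a gap (0.4 kcal/mol); what is counted is how the change of level carries through a pair, not the error of either level. The gap of this pair moves by 0.7 kcal/mol, which lies within the 1.0 kcal/mol of eight in ten; the phenyl member has the lower barrier at B3LYP-D3(BJ)/def2-SVP and at B3LYP-D3(BJ)/def2-TZVP alike: the order holds.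

How often such an estimate holds was counted on some computed cases of the class; for further cases it may hold less often.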